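`C/[CH:5]=[N:3]/[C:9](C)(N)[NH:6][CH3:7]`

A: Start with the ring of six atoms in which the bonds change: H7, C7, N6, C9, N3, C5, and back to H7. The reactant is `C/C=N/C(C)(N)NC`, with labels `C/[CH:5]=[N:3]/[C:9](C)(N)[NH:6][CH3:7]`. C9 is the carbon in the middle; it carries a methyl group, an amino group, the imine nitrogen N3 and the methylamino nitrogen N6.

B: And H7 sits on the methyl carbon C7, which hangs on N6. Where does it go?

A: To the imine carbon C5. The bond C5-H7 forms. The bond C7-H7 breaks, and C9-N6 breaks as well, so the molecule falls into two pieces: `CC/N=C(/C)N` and `C=N`.

B: Then the three remaining bonds of the ring shift too. Read them off the drawings for me.

A: C7-N6 rises to a double bond in the small imine that leaves. C9-N3 rises to a double bond in the amidine that stays. C5-N3 drops to a single bond, and C5 ends as a methylene carbon next to its methyl group.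

B: Fine, that is bookkeeping. My questions are these. Where on the path does the transition state lie? How high is it? Do the bonds change in one go or in separate stages? And how do the two bonds to H7 stand against each other at the top?

A: Two conventions before any number. For the bonds, bond orders are Wiberg bond orders in the IAO basis. For the energies, barriers are counted from the minimum at the reactant end of the path; unless something else is named they are given in electronic energy, in the gas phase, at B3LYP-D3(BJ)/def2-SVP.

B: Go to the top, then, and look at H7 between its two carbons and at the gap opening between C9 and N6.

A: As the calculation has it, 42% into the stretch of the path in which the bonds change, the electronic energy at B3LYP-D3(BJ)/def2-SVP in the gas phase stands at 40.0 kcal/mol above the minimum at the reactant end of the path; C5-H7 is 1.32 Å long (bond order 0.53), C7-H7 is 1.47 Å long (0.39), C9-N6 is 1.85 Å long (0.51).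

B: Is that point the saddle itself?

A: Yes: the transition state comes at 42% of the stretch of the path in which the bonds change. On its character, judged by how far the bond changes have come, the transition state is central.

B: And the hydrogen, which was my last question?

A: C7-H7 and C5-H7 are about equally far along at the transition state.

B: What about stages along the whole path?

A: The computed path is plain on that: along the path the bonds change in one stage.

B: Give me the height as a barrier, and say what a second level makes of the same geometry.

A: The path's own level yields a barrier in electronic energy above the minimum at the reactant end of the path at B3LYP-D3(BJ)/def2-SVP in the gas phase that comes to 40.0 kcal/mol. The single-point calculation beside it yields a barrier in electronic energy above the minimum at the reactant end of the path at ωB97M-V/def2-TZVP//B3LYP-D3(BJ)/def2-SVP in the gas phase that comes to 45.8 kcal/mol.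

B: Now the far side. I want to see H7 settled on C5, the distance back to C7, and how the two fragments stand across C9 and N6 near the end of the stretch.

A: At the product end, 96% into the stretch of the path in which the bonds change, the electronic energy at B3LYP-D3(BJ)/def2-SVP in the gas phase stands at 18.9 kcal/mol above the minimum at the reactant end of the path; C5-H7 is 1.12 Å long (bond order 0.89), C7-H7 is 2.02 Å long (0.05), C9-N6 is 2.36 Å long (0.07).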